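`[cH:8]1[cH:6][n:11][n:5][cH:4][n:9]1.C/[CH:10]=[CH:1]/[N+](=O)[O-]>>C[C@@H:10]1[C@H:6]2[CH:8]=[N:9][C@H:4]([N:5]=[N:11]2)[C@H:1]1[N+](=O)[O-]`

`[cH:8]1[cH:6][n:11][n:5][cH:4][n:9]1.COB(OC)/[CH:1]=[CH:10]/C>>COB(OC)[C@@H:1]1[C@H:4]2[N:5]=[N:11][C@H:6]([CH:8]=[N:9]2)[C@H:10]1C`

Taken from left to right as drawn, each of the two reactions is a Diels-Alder reaction of an azine with an alkene or allene.

The single change between the two reactions is the group on C1: the nitro member carries a nitro group there, the dimethoxyboryl member a dimethoxyboryl group. In each member the left-hand side holds two separate molecules: a six-membered ring of C8, C6, N11, N5, C4 and N9 with its three nitrogen atoms, and an alkene whose double bond C10-C1 joins the methyl-bearing carbon C10 to C1. The right-hand side is one bicyclic molecule with C4 and C6 as bridgeheads, linked by three two-atom bridges: C8 and N9, N5 and N11, C1 and C10. Two bonds form, C6-C10 and C4-C1, and no bond breaks outright. C10-C1 drops to a single bond. Within the ring, C6-N11, N5-C4, C8-C6 and C4-N9 each drop to a single bond, N11-N5 rises to a double bond, and C8-N9 rises to a double bond. The changed group sits on an atom whose bonds change: on the left-hand side on the alkene carbon C1, on the right-hand side on the bridge carbon C1, bonded to the bridgehead C4.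

What is compared throughout is the electronic reaction energy at B3LYP-D3(BJ)/def2-SVP; the same structures, those optimised in the gas phase, are used in both media; lower means more negative or less positive, and a lower member is named only where the two differ by more than 1.0 kcal/mol; one definition serves both members: right-hand side less left-hand side, taken between the separate, relaxed molecules of the two sides. In the gas phase, -12.6 kcal/mol is computed as the reaction energy of the nitro member, -13.4 kcal/mol as that of the dimethoxyboryl member: too close to call, the difference being 0.8 kcal/mol. The nitro member's reaction energy in a conductor-like polarizable continuum model of acetonitrile amounts to -9.8 kcal/mol, the dimethoxyboryl member's to -12.0 kcal/mol; the dimethoxyboryl member's reaction energy is the lower of the two, by 2.2 kcal/mol. Subtracting the nitro member's reaction energy from the dimethoxyboryl member's gives the energy of a formal exchange: the dimethoxyboryl member's reaction forwards, the nitro member's backwards. Between the gas phase and the conductor-like model of acetonitrile the shifts in reaction energy are +2.8 kcal/mol for the nitro member, +1.4 kcal/mol for the dimethoxyboryl member; the difference between the two changes by 1.4 kcal/mol, from -0.8 kcal/mol to -2.2 kcal/mol. Within the class (319 counted pairs from 277 reactions), 0.7 kcal/mol is the median size of a difference's change, 1.5 kcal/mol that of a reaction energy's shift; in eight pairs out of ten the change is 1.3 kcal/mol or less; of 233 pairs with a lower member in the gas phase, that member is still the lower in the conductor-like model of acetonitrile in 207, the other one in none, and the call is too close in 26; this pair was itself counted for the class. Given a further pair from this class, carry the difference in the gas phase over unchanged; eight times out of ten the difference in the conductor-like model of acetonitrile lies within 1.3 kcal/mol of that; the ranking is kept in 207 of 233 ranked pairs; a difference changes by 0.7 kcal/mol in the median, a reaction energy on its own shifts by 1.5 kcal/mol: at least twice as much; what is measured is the change of medium, not the error of the continuum model. Carried over unchanged, this pair's difference would be off by 1.4 kcal/mol, outside the 1.3 kcal/mol allowed; the call is too close in the gas phase; in the conductor-like model of acetonitrile the lower reaction energy belongs to the dimethoxyboryl member.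

How often such an estimate holds was counted on some computed cases of the class; for further cases it may hold less often.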